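The bonds to be made and broken in `C[C:10](=[CH:9][CH-:8][N+:5](c1cccc(Cl)c1)=[CH2:7])[CH3:4]>>C[C:10](/[CH:9]=[CH:8]\[N:5](c1cccc(Cl)c1)[CH3:7])=[CH2:4]` are H4-C7, which forms, and H4-C4, which breaks. The step drawn here, read from left to right, is a [1,6] shift of hydrogen from a methyl group, cis to the dipole on the far carbon of the vinyl group, to the methylene end of a vinyl azomethine ylide, giving an N-methyl-1-aminodiene. Each side holds one molecule. The reactant bears two formal charges, plus on N5 and minus on C8, and the product bears none. The atoms C4, C10, C9, C8, N5 and C7 form an open chain of six, and the two bonds to H4 lie at its two ends. On the reactant side, C4 is a methyl carbon on C10, and C10 bears a second methyl group. C7 is a methylene carbon, and N5-C7 is drawn as a double bond. N5 also carries a phenyl ring with a chlorine meta to the nitrogen. The drawing changes along the whole chain in the same step: N5-C7 drops to a single bond, C9-C8 rises to a double bond, C10-C9 drops to a single bond, and C4-C10 rises to a double bond. On the product side, C7 is a methyl carbon on N5, and C4 is the methylene end of the diene. Across the new double bond C9-C8, the drawing places C10 and N5 cis to each other. Throughout this class one molecule becomes another; for both reaction energies the reactant side's energy is taken off the product side's: a difference between the reactant and the product, each at its lowest located minimum; the level is B3LYP-D3(BJ)/def2-SVP in the gas phase, for geometries and harmonic frequencies too; 298.15 K, every species an ideal gas at 1 atm; the entropy term means minus the temperature times the entropy of the product side less that of the reactant side, so lost entropy shows as a plus. This step's reaction energy is -25.5 kcal/mol in electronic energy and -23.0 kcal/mol in free energy: a correction of +2.5 kcal/mol. As many molecules come out as went in, so free motion is neither won nor lost to speak of: the entropy term alone comes to +1.2 kcal/mol; the rest of the correction, +1.3 kcal/mol, is zero-point energy and thermal enthalpy. Class aside, over 17,607 computed steps in which one molecule becomes another, none larger than 26 non-hydrogen atoms, the corrections have +0.1 kcal/mol as their median, and four in five of them lie from -1.6 kcal/mol to +3.1 kcal/mol; without a class to go by, the rule by the count of molecules gives the estimate: the electronic reaction energy itself, with a margin of 3.0 kcal/mol. Within the class, over 127 counted steps, the correction has its median at +1.4 kcal/mol; +0.3 kcal/mol to +2.5 kcal/mol holds four of five; the step told here stands at the upper end of that range. On a further step of the class the estimate of the reaction energy in free energy is its electronic reaction energy plus 1.4 kcal/mol, with a margin of 1.1 kcal/mol (how far that range reaches from its median: at least four in five of the counted steps stay within that margin); it is the correction's spread that the margin measures: how accurate the reaction energy is at this level is another matter; this class's margin exceeds half of its median correction (1.1 kcal/mol against 1.4 kcal/mol): four in five counted steps are corrected the same way, by anything from +0.3 kcal/mol to +2.5 kcal/mol, so the class's rule gives the sign rather than the amount. Worked on this step, the rule by the count of molecules keeps -25.5 kcal/mol; the calculation has -23.0 kcal/mol; the two lie 2.5 kcal/mol apart, inside the count's margin of 3.0 kcal/mol. With the class known, -25.5 kcal/mol plus 1.4 kcal/mol comes to -24.1 kcal/mol, which leaves 1.1 kcal/mol to the computed -23.0 kcal/mol, inside the class's margin of 1.1 kcal/mol; here the class's rule comes nearer.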